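`C=[C:6](C(=O)O)/[C:9](=[CH:4]/N)[NH2:8]`

Two amino groups sit on the carbon-carbon double bond C9-C4 of the reactant: N8 on C9 and an unlabelled nitrogen on C4, which also carries one hydrogen. C9 holds C6 as its third neighbour, and C6 bears a carboxylic acid group and a methylene end joined to it by a double bond. A single bond joins C6 to C9, so the two double bonds of this neutral molecule form a conjugated diene. The step as drawn is `C=[C:6](C(=O)O)/[C:9](=[CH:4]/N)[NH2:8]>>C=[C:6](C(=O)O)[CH:4](N)[C-:9]=[NH2+:8]`. The steps of its class are taken from two public data sets and computed anew: those in which the same pattern of bonds between the same elements forms, breaks and changes in order.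

Four labelled atoms take part: C4, C6, C9 and N8. The methylene carbon, the carboxylic acid group and the nitrogen on C4 carry no label and lie beyond the bonds that change. C6-C4 forms and C9-C6 breaks, so C6 exchanges C9 for C4 as its bonded neighbour and brings its two groups with it. C9-C4 drops to a single bond, and C9-N8 rises to a double bond. No hydrogen changes its atom between the two structures. In the product, C4 is a saturated carbon in the middle of the chain, bonded to C6, C9, its amino nitrogen and its hydrogen. C9 has two neighbours, C4 and N8, and bears a formal negative charge; N8 bears a formal positive charge and two hydrogens, and the two charges leave the molecule neutral as drawn. At the saddle point, C4, C6 and C9 form a ring of three atoms, and C9-N8 lies outside it.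

Geometries from B3LYP-D3(BJ)/def2-SVP; on them electronic energies in the gas phase, barriers from the minimum at the reactant end of the path. 61.6 kcal/mol at B3LYP/def2-SVP, 61.7 kcal/mol at B3LYP-D3(BJ)/def2-SVP: this step's barrier moves by +0.1 kcal/mol between the two. That move has a median of -0.1 kcal/mol in its class (116 steps computed alike) and runs from -0.6 kcal/mol to +0.3 kcal/mol in eight of ten: this step lies inside that span. Between B3LYP/def2-SVP and B3LYP-D3(BJ)/def2-SVP the class's median move is small, -0.1 kcal/mol: on a next step of this class computed alike it is the allowance that counts: 0.5 kcal/mol around the barrier at B3LYP/def2-SVP with the median added, as in eight of ten or more of these steps. On this step itself 61.6 kcal/mol with the median added gives 61.5 kcal/mol, 0.2 kcal/mol from the 61.7 kcal/mol at B3LYP-D3(BJ)/def2-SVP: within that allowance; without the median added the miss is 0.1 kcal/mol; this step is one of the 116 steps counted.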